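`CC(C)/[CH:4]=[S+:5]/[O-:8].c1cc([CH:3]=[CH2:1])cs1>>CC(C)[C@@H:4]1[S:5][O:8][CH2:1][C@H:3]1c1ccsc1`

`CC(C)/[CH:4]=[S+:5]/[O-:8].CN(C)C(=O)[CH:3]=[CH2:1]>>CC(C)[C@@H:4]1[S:5][O:8][CH2:1][C@H:3]1C(=O)N(C)C`

As drawn, from left to right, either reaction is a 1,3-dipolar cycloaddition of a sulfine (a thiocarbonyl oxide) to an alkene.

The 3-thienyl member and the dimethylcarbamoyl member have the same sulfine and the same kind of alkene carbons at the reacting end. The sulfine is a chain of three atoms, C4, S5 and O8, with a positive formal charge on S5 and a negative formal charge on O8. C4 carries one hydrogen and an isopropyl group and is double-bonded to S5. The alkene partner has a terminal methylene carbon, C1, double-bonded to C3. In both members, two bonds form: C4-C3 and O8-C1. C4-S5 drops to a single bond, and C3-C1 drops to a single bond. The one group that is changed sits directly on C3, an atom of the new bond C4-C3. In the 3-thienyl member, that group is a five-membered ring of four carbons and one sulfur, joined to C3 through a ring carbon. In the dimethylcarbamoyl member, it is a carbonyl carbon bonded to C3, which also bears a nitrogen with two methyl groups. Each product is a neutral, saturated five-membered ring running through C4, S5, O8, C1 and C3, with the isopropyl group on C4, the changed group on C3, and both of these carbons drawn as stereocentres.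

No structure is optimised anew for either level: the geometries are those of B3LYP-D3(BJ)/def2-SVP; every barrier below is an electronic energy in the gas phase; the two barriers have one kind of zero: the separated molecules; gaps of 1.0 kcal/mol or less are left uncalled. The 3-thienyl member's barrier stands at 8.6 kcal/mol and the dimethylcarbamoyl member's at 5.6 kcal/mol at B3LYP-D3(BJ)/def2-SVP: the two lie 3.0 kcal/mol apart, and the dimethylcarbamoyl member has the lower barrier. At B3LYP-D3(BJ)/def2-TZVP the calculation gives 17.5 kcal/mol for the 3-thienyl member and 15.5 kcal/mol for the dimethylcarbamoyl member; between the two lies a gap of 2.0 kcal/mol, the dimethylcarbamoyl member being the lower. Between B3LYP-D3(BJ)/def2-SVP and B3LYP-D3(BJ)/def2-TZVP the two barriers move by +8.9 kcal/mol (the 3-thienyl member) and +9.9 kcal/mol (the dimethylcarbamoyl member); taken as the dimethylcarbamoyl member's barrier less the 3-thienyl member's, the gap is -3.0 kcal/mol at B3LYP-D3(BJ)/def2-SVP and -2.0 kcal/mol at B3LYP-D3(BJ)/def2-TZVP, a move of 1.0 kcal/mol. Across 436 counted pairs of 356 reactions in this class, by size, the median move is 9.1 kcal/mol for a barrier and 0.9 kcal/mol for a gap, and eight gaps of ten move by 1.5 kcal/mol or less; of the 297 pairs whose gap is called at B3LYP-D3(BJ)/def2-SVP, the order is kept at B3LYP-D3(BJ)/def2-TZVP by 243, turned round by none and too close to call for 54; this pair is one of those counted. If a further pair of this class is in question, the estimate of the gap at B3LYP-D3(BJ)/def2-TZVP is the gap at B3LYP-D3(BJ)/def2-SVP, to within 1.5 kcal/mol in eight cases of ten; the barriers themselves move at least twice as far: 9.1 kcal/mol in the median against 0.9 kcal/mol; these numbers leave aside how near either level comes to the truth. Worked on this pair: a move of 1.0 kcal/mol, within the 1.5 kcal/mol that eight of ten keep; the order of the two holds, with the dimethylcarbamoyl member the lower at B3LYP-D3(BJ)/def2-SVP as at B3LYP-D3(BJ)/def2-TZVP.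

How often such an estimate holds was counted on some computed cases of the class; for further cases it may hold less often.

Each member's transition state is the exo one; the endo paths are not compared here.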